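A: The bonds to be made and broken sit in this reaction: `C=C=[C:4]=[C:5]=[C:1](C)[NH2:3]>>C=C=[C:4]1[C-:5]=[C:1](C)[NH2+:3]1`. N3-C4 forms, and C5-C4 drops to a single bond. C1-N3 is drawn as a single bond on both sides, and no bond is drawn as broken outright.

B: What does the reactant look like around those atoms?

A: It is an open chain of five carbons linked by four consecutive double bonds, with a methylene end at one terminus. At the other terminus, C1 carries a methyl group and an amino group, and N3 is the amino nitrogen. Going along the chain from C1, the next carbon is C5 and the one after that is C4.

B: Does N3 keep its bond to C1 in the product?

A: Yes. N3 stays bonded to C1 in the drawn product and has C4 as a second carbon neighbour. The product as drawn holds a four-membered ring. Its members are C1, C5, C4 and N3. Outside the ring, C4 keeps the rest of the chain, which runs out to the methylene end.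

B: And the formal charges?

A: The reactant has none. The product has a positive formal charge on N3 and a negative one on C5.

B: Then the open questions are these. How high is the top of the path, where does it lie, and does the path run in one stage or in several?

A: Let us walk it from the reactant end. What follows is electronic energy at B3LYP-D3(BJ)/def2-SVP in the gas phase wherever nothing else is named, with each barrier counted from the minimum at the reactant end of the path. For the bonds, the charges are IAO charges and the bond orders are of Wiberg's kind, in the IAO basis. The place to look is the gap between N3 and C4. 49% into the stretch of the path in which the bonds change, the electronic energy at B3LYP-D3(BJ)/def2-SVP in the gas phase stands at 65.6 kcal/mol above the minimum at the reactant end of the path; N3-C4 is 1.97 Å long (bond order 0.34).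

B: Where along the stretch does N3-C4 reach its midway mark?

A: N3-C4 is half changed at 59% of the stretch of the path in which the bonds change.

B: Where does the transition state lie, and how high is it?

A: The transition state comes at 73% of that stretch, and judged by how far the bond changes have come, the transition state is late. The calculation finds a 68.4 kcal/mol barrier in electronic energy above the minimum at the reactant end of the path at B3LYP-D3(BJ)/def2-SVP in the gas phase. Beside it stands a 61.6 kcal/mol barrier in electronic energy above the minimum at the reactant end of the path at ωB97M-V/def2-TZVP//B3LYP-D3(BJ)/def2-SVP in the gas phase.

B: One stage or several?

A: The path runs in one stage.

B: What is there to look at on the far side of the top?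

A: The same new bond between N3 and C4, with the energy beside it. 95% into the stretch of the path in which the bonds change, the electronic energy at B3LYP-D3(BJ)/def2-SVP in the gas phase stands at 66.5 kcal/mol above the minimum at the reactant end of the path; N3-C4 is 1.63 Å long (bond order 0.78). The drawn reaction as a whole carries a reaction energy of 65.5 kcal/mol in electronic energy between the minima at the two ends of the path at B3LYP-D3(BJ)/def2-SVP in the gas phase.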